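`C/[C:3](=[CH:7]\O)[NH:4][NH:8]N`

Student: If a paper quotes a barrier for this hydrogen shift, how far does that number depend on the level at which it was obtained?

Tutor: Begin with the ring of atoms in which the bonds change. At the saddle point the reacting atoms N8, H8, C7, C3 and N4 form a ring of five atoms. The reactant is `C/[C:3](=[CH:7]\O)[NH:4][NH:8]N`. In it H8 sits on N8, N8 is bonded to N4, N4 to C3, and C3 is doubly bonded to C7, the carbon that carries the hydroxyl group. The product is `C/[C:3]([CH2:7]O)=[NH+:4]/[N-:8]N`. Reading one drawing against the other tells you what must happen. N8-H8 breaks. C7-H8 forms. C3-C7 drops to a single bond, and N4-C3 rises to a double bond. As drawn, the product has a positive formal charge on N4 and a negative one on N8, while the reactant has none.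

That is the step. Now your question splits into several. How high is the climb to the saddle point at the level that found the structures? What does the product end of the path cost? And what happens to both numbers when other levels are applied to the same structures?

A convention comes before any energy: the level is B3LYP-D3(BJ)/def2-SVP in the gas phase and the energies are given in electronic energy, unless something else is named; a barrier is counted from the minimum at the reactant end of the path. For the climb, the calculation finds a barrier in electronic energy above the minimum at the reactant end of the path at B3LYP-D3(BJ)/def2-SVP in the gas phase that comes to 28.4 kcal/mol. The other end of the path comes with a reaction energy of 3.2 kcal/mol in electronic energy between the minima at the two ends of the path at B3LYP-D3(BJ)/def2-SVP in the gas phase.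

Next take away the dispersion term and keep the rest. The single points then yield a barrier in electronic energy above the minimum at the reactant end of the path at B3LYP/def2-SVP//B3LYP-D3(BJ)/def2-SVP in the gas phase that comes to 28.8 kcal/mol. Beside it stands a reaction energy of 3.1 kcal/mol in electronic energy between the minima at the two ends of the path at B3LYP/def2-SVP//B3LYP-D3(BJ)/def2-SVP in the gas phase. As for the term itself, at B3LYP-D3(BJ)/def2-SVP, in electronic energy, the D3(BJ) dispersion term moves the barrier, counted from the minimum at the reactant end of the path, by 0.4 kcal/mol, which counts as about the same.

Then comes the third level in the set. Here the computed result is a barrier in electronic energy above the minimum at the reactant end of the path at M06-2X/def2-TZVP//B3LYP-D3(BJ)/def2-SVP in the gas phase that comes to 33.4 kcal/mol. The two ends of the path are separated by a reaction energy of 6.3 kcal/mol in electronic energy between the minima at the two ends of the path at M06-2X/def2-TZVP//B3LYP-D3(BJ)/def2-SVP in the gas phase. For the answer to what you asked, set against B3LYP-D3(BJ)/def2-SVP, M06-2X/def2-TZVP//B3LYP-D3(BJ)/def2-SVP raises the barrier, counted from the minimum at the reactant end of the path, by 5.0 kcal/mol, both in electronic energy in the gas phase.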